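`CC/[CH:6]=[N+:3](\C)[CH2-:5].C/[CH:9]=[CH:4]/C`

Same in both: the dipole `CC/[CH:6]=[N+:3](\C)[CH2-:5]`, with a formal plus charge on N3, a formal minus charge on the methylene end C5, an ethyl group on C6 and a methyl on N3. Same too: the two alkene carbons C9 and C4, with a methyl on C9. The methyl reaction as drawn: `CC/[CH:6]=[N+:3](\C)[CH2-:5].C/[CH:9]=[CH:4]/C>>CC[C@@H:6]1[N:3](C)[CH2:5][C@@H:4](C)[C@@H:9]1C`. The methoxy reaction as drawn: `CC/[CH:6]=[N+:3](\C)[CH2-:5].CO/[CH:4]=[CH:9]/C>>CC[C@H:6]1[N:3](C)[CH2:5][C@H:4](OC)[C@H:9]1C`.

Reading the drawings, C6-C9 and C5-C4 are the new bonds, C6-N3 drops to a single bond, C9-C4 drops to a single bond, and a five-membered ring closes through N3. What changes is the group on C4: a methyl in one reaction, a methoxy in the other. That puts the change directly on an atom that takes a new bond.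

Open questions for later me. What does the swap do to the barrier? Does it touch C5-C4, the bond at its own carbon, or C6-C9 at the neighbouring carbon, or both? How evenly do the two new bonds form? Where does the step end?

Energies next: what follows is electronic energy at ωB97M-V/def2-TZVP on geometries from B3LYP-D3(BJ)/def2-SVP in the gas phase, with each barrier counted from the separated molecules, wherever nothing else is named. Where a member can go endo or exo, its endo transition state is the one taken; the exo paths are not compared here. Endo and exo go by the alkene's methyl group here, and not by the group that is varied. In the calculation, from the methyl member to the methoxy member the barrier in electronic energy above the separated molecules at ωB97M-V/def2-TZVP//B3LYP-D3(BJ)/def2-SVP in the gas phase goes up by 1.1 kcal/mol, from -0.3 kcal/mol to 0.8 kcal/mol. The calculation used for the geometries has its own pair of barriers, and there the barrier in electronic energy above the separated molecules at B3LYP-D3(BJ)/def2-SVP in the gas phase for the methyl member, -2.9 kcal/mol, is lower than that for the methoxy member, -1.5 kcal/mol.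

Now the two transition states, one bond at a time. The group stands on C4, and the next bond to ask about is C5-C4. The optimised structures have 2.51 Å for C6-C9 and 2.51 Å for C5-C4 at the transition state of the methyl member, and 2.41 Å for C6-C9 and 2.53 Å for C5-C4 at the transition state of the methoxy member. For how far each bond has come, the bond orders are of Wiberg's kind, in the IAO basis, at B3LYP-D3(BJ)/def2-SVP. Across the pair, the two members are about the same in the C5-C4 distance, the mean share of their change in bond order that the two forming bonds have made and the synchronicity, all at the transition state.

Then C6-C9, the bond at C9, whose own methyl is there in both reactions. Here, C6-C9 at the transition state of the methyl member, 2.51 Å, is longer than that bond at the transition state of the methoxy member, 2.41 Å.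

Within each member, which new bond has come further? C5-C4 and C6-C9 are about equally far along at the transition state of the methyl member, and C6-C9 and C5-C4 are about equally far along at the transition state of the methoxy member. Where do they stand on the path? Computed, the transition state is early in both members.

Now the end of the step, the closed ring with its two new bonds. For the two products, the reaction energy in electronic energy between the separate, relaxed molecules of the two sides at ωB97M-V/def2-TZVP//B3LYP-D3(BJ)/def2-SVP in the gas phase for the methyl member, -75.0 kcal/mol, and that for the methoxy member, -75.1 kcal/mol, are about the same.

Does the C6-C9 distance at the transition state go along with the barrier?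

In this pair the lower barrier in electronic energy above the separated molecules at ωB97M-V/def2-TZVP//B3LYP-D3(BJ)/def2-SVP in the gas phase goes with the longer C6-C9 distance at the transition state.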